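The reaction as drawn, `CC(C)/[CH:4]=[CH:5]/[CH2:8][Se@:9](C)=[O:2]>>CC(C)[C@H:4]([CH:5]=[CH2:8])[O:2][Se:9]C`, has an isopropyl group on C4, and a methyl group and the oxygen O2 on Se9. The step drawn here, read from left to right, is a [2,3]-sigmatropic rearrangement of an allylic sulfoxide or selenoxide (the Mislow-Evans type).

What is the reactant? It is a selenoxide. Se9 bears O2 through a double bond, along with its methyl group and the methylene carbon C8. C8 is joined to C5, and C4 and C5 share a trans double bond. Se9 is a stereocentre.

What is the product? Its stereocentre is C4, which carries a hydrogen, the isopropyl group, O2 and the vinyl group made of C5 and C8. O2 links C4 to Se9.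

Which bonds change? C4-O2 forms and C8-Se9 breaks. C5-C8 rises to a double bond, C4-C5 drops to a single bond, and Se9-O2 drops to a single bond.

One level serves throughout, B3LYP-D3(BJ)/def2-SVP, and the energies are electronic; barriers are heights above the reactant at its lowest located minimum; the structures are the gas-phase ones throughout, and a solvent model is laid on them in single-point calculations. This step's barrier is 7.7 kcal/mol in the gas phase and 9.5 kcal/mol in a conductor-like polarizable continuum model of toluene, a shift of +1.8 kcal/mol with the change of medium. With 157 steps of this class counted, this change of medium moves the barrier by +1.5 kcal/mol in the median; +1.0 kcal/mol to +1.8 kcal/mol covers eight of ten steps; this step belongs to those counted and lies at the upper edge of that span. Where a further step of this class comes in, the class's rule gives that step's barrier in the conductor-like model of toluene as the one in the gas phase plus 1.5 kcal/mol, the margin being 0.5 kcal/mol, the farthest that the span runs from its median; what the margin covers is the shift's spread among the counted steps, not a model's error. Carried out on this step, the rule gives 7.7 kcal/mol plus 1.5 kcal/mol, that is 9.2 kcal/mol; in the conductor-like model of toluene the calculation finds 9.5 kcal/mol, and that leaves 0.3 kcal/mol, inside the margin; with nothing added the gap would be 1.8 kcal/mol.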